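In `C1CC1[C:6]([CH2:9][CH2:7][CH:3]=[CH2:4])=[CH2:8]>>C1CC1[C:6](=[CH2:9])[CH2:8][CH2:4][CH:3]=[CH2:7]`, the bond to be made is C4-C8 and the bond to be broken is C7-C9. The step drawn here, read from left to right, is a Cope rearrangement.

The reactant, `C=CCCC(=C)C1CC1`, is an open-chain diene that carries a cyclopropyl group. Its two carbon-carbon double bonds are C6-C8 and C4-C3. C6 bears three groups: the cyclopropyl group, the terminal methylene C8 through the double bond, and the chain methylene C9. From C9 the chain runs through the methylene C7 to C3, which bears one hydrogen and is doubly bonded to the terminal methylene C4. Read along the chain, the reacting atoms are C8, C6, C9, C7, C3 and C4. The two ends of this chain, C8 and C4, are the atoms to be joined, and C7-C9 is the single bond at its centre. The cyclopropyl group is the one substituent on these six atoms. The three-membered ring remains attached to C6, and none of its bonds is among those that change. At the saddle point the reacting atoms form a ring of six atoms, in the shape of a boat.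

C7-C9 breaks and C4-C8 forms as the new bond. C3-C7 rises to a double bond, and C9-C6 rises to a double bond. C4-C3 drops to a single bond, and C6-C8 drops to a single bond. In the product, `C=CCCC(=C)C1CC1`, C6 bears C9 as its terminal methylene and C8 as a chain methylene, and C3 bears C7 as its terminal methylene. Without the labels, the product and the reactant are the same structure.

Both barriers are electronic energies in the gas phase, counted from the reactant at its lowest located minimum, on geometries from B3LYP-D3(BJ)/def2-SVP. This step's barrier is 38.6 kcal/mol at B3LYP-D3(BJ)/def2-SVP and 38.0 kcal/mol at B3LYP-D3(BJ)/def2-TZVP: it moves by -0.6 kcal/mol. Its class, 506 steps computed alike, has a median of -0.3 kcal/mol for that change, with eight of ten from -1.0 kcal/mol to +0.7 kcal/mol: this step lies inside that span. The class's median move, -0.3 kcal/mol, is small: what counts on a next step of this class computed alike is the allowance: the barrier at B3LYP-D3(BJ)/def2-SVP with the median added came within 1.0 kcal/mol of the barrier at B3LYP-D3(BJ)/def2-TZVP in eight of ten or more of these steps. On this step itself 38.6 kcal/mol with the median added gives 38.3 kcal/mol, 0.3 kcal/mol from the 38.0 kcal/mol at B3LYP-D3(BJ)/def2-TZVP: within that allowance.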